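Let us begin with the groups, as the board shows them: `[H]/[N:2]=[C:8](\N[C:9](=C)[CH2:3][NH2:1])C(C)C>>C=[C:9]1N[C:8]1(C(C)C)[NH2:2].[NH:1]=[CH2:3]`. On the left, C8 carries an isopropyl group and a double bond to N2, and N2 carries one hydrogen. The third link from C8 is a nitrogen that bears one hydrogen and leads over to C9. C9 in turn carries a terminal methylene group and is joined to C3. C3 is a methylene carbon that bears the amino nitrogen N1, and H1 is one of the two hydrogens on N1.

On the right we find two molecules. One is a three-membered ring made of C8, C9 and the nitrogen that linked them, with the methylene group on C9, and with the isopropyl group and N2 on C8. The other is the imine made of C3 and N1.

The list of changes can be read straight off. C8-C9 forms and N2-H1 forms. C3-C9 breaks and N1-H1 breaks. C3-N1 rises to a double bond, and C8-N2 drops to a single bond. Counting around the reacting atoms, H1, N1, C3, C9, C8 and N2 make up a ring of six atoms at the transition state.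

What would one expect from these structures alone, with no calculation at hand? The forecaster reasoned that N2 would accept H1 readily as the most basic site in the molecule. The forecaster pictured the hydrogen going over from N1 to N2 while the carbon skeleton stayed nearly intact. C3-C9 should then break and the ring should close in a second phase, all across one saddle. The forecaster argued that the three-membered ring with its exocyclic double bond would make the whole step cost energy, and that the transition state should lie late for that reason. The forecaster concluded that paying for that ring would also decide the height of the barrier.

Now we walk the path from the reactant end towards the product end. Barriers are counted from the minimum at the reactant end of the path; unless something else is named they are given in electronic energy, in the gas phase, at B3LYP-D3(BJ)/def2-SVP. Bond orders are Wiberg bond orders in the IAO basis. We write C8-C9, N2-H1, C3-C9 and N1-H1 in a column on the board and keep them in view at each stop. The computed path gives us a stop on the climb, and we look at those four distances there. At 24% of the stretch of the path in which the bonds change the electronic energy at B3LYP-D3(BJ)/def2-SVP in the gas phase is 47.0 kcal/mol above the minimum at the reactant end of the path, with C8-C9 at 2.17 Å (bond order 0.05), N2-H1 at 1.85 Å (0.07), C3-C9 at 2.03 Å (0.75), N1-H1 at 1.02 Å (0.84).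

Where along this stretch does the top of the climb sit? The transition state lies at 56% of the stretch of the path in which the bonds change. For its position, the blind forecast that the transition state would be late does not hold: judged by how far the bond changes have come, the transition state is central.

How high is that top? In the calculation, the saddle point has a barrier of 78.6 kcal/mol in electronic energy above the minimum at the reactant end of the path at B3LYP-D3(BJ)/def2-SVP in the gas phase. Beside it on the board goes a barrier of 84.3 kcal/mol in electronic energy above the minimum at the reactant end of the path at ωB97M-V/def2-TZVP//B3LYP-D3(BJ)/def2-SVP in the gas phase. The blind forecast of 45.0 kcal/mol for the barrier in electronic energy above the minimum at the reactant end of the path at B3LYP-D3(BJ)/def2-SVP in the gas phase lies 33.6 kcal/mol under the calculated value.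

Next we turn to the hydrogen in flight, the one that N1 gives up and N2 takes. How do N1-H1 and N2-H1 move against each other along the stretch? Along the path N1-H1 and N2-H1 change together. Turning to the sequence, the blind forecast that N2-H1 would change before C8-C9 along the path stays open: the calculation does not settle it. The forecast that the path would run in two stages does not hold: the path has a single stage.

Now we go to the other end of the stretch and read our column once again. At 100% of the stretch of the path in which the bonds change the electronic energy at B3LYP-D3(BJ)/def2-SVP in the gas phase is 58.6 kcal/mol above the minimum at the reactant end of the path, with C8-C9 at 1.61 Å (bond order 0.84), N2-H1 at 1.03 Å (0.85), C3-C9 at 2.70 Å (0.03), N1-H1 at 1.96 Å (0.06). The point at 100% of that stretch is not the path's end: its energy stands 17.2 kcal/mol above the minimum at the product end of the path. We note a reaction energy in electronic energy between the minima at the two ends of the path at B3LYP-D3(BJ)/def2-SVP in the gas phase that comes to 41.4 kcal/mol.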